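The reactant `O=[C:5]1[CH2:4][C:6](=O)C(O)C[CH2:2]1` is a six-membered ring that carries two ketone groups and a hydroxyl group. C5 and C6 are the two carbonyl carbons, and the methylene C4 sits between them. C2 is a second methylene, attached to C5 on its other side. The carbon that bears the hydroxyl group is attached to C6 and takes no part in the bond changes.

What must happen to reach the products `O=[C:6]1[CH2:2]CC1O` and `[CH2:4]=[C:5]=O`? C4-C6 breaks and C2-C5 breaks, which frees the fragment of C4 and C5 with its oxygen. C2-C6 forms and leaves a four-membered ring ketone. C4-C5 rises to a double bond in the ketene. The reacting atoms C2, C5, C4 and C6 make up a ring of four atoms at the transition state.

Which of the two breaking bonds would one pick as the softer? The forecaster reasoned that stretching C4-C6 would put acyl character on C6 and enolate-like character on C4, steadied by the carbonyl group at C5. It reasoned that C2-C5 lacked any such help and could only give way as C2-C6 closed. C4-C6 was therefore expected to change before C2-C5. From that sequence the forecaster inferred a path in two stages, with the cleavage next to C6 expected to come before the migration of the methylene.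

The forecaster judged both products to be much less stable than the dione ring, and it concluded that the transition state should be late. For the barrier it argued that shifting a saturated carbon through such a geometry should be costly, and that the cost of the products would come on top.

Two conventions are needed for the walk along the path: the bond orders are of Wiberg's kind, in the IAO basis, and barriers are counted from the minimum at the reactant end of the path; unless something else is named they are given in electronic energy, in the gas phase, at B3LYP-D3(BJ)/def2-SVP.

Where do the three bonds stand in the middle of the stretch? In the calculation, at 51% of the stretch of the path in which the bonds change the electronic energy at B3LYP-D3(BJ)/def2-SVP in the gas phase is 92.8 kcal/mol above the minimum at the reactant end of the path, with C2-C6 at 1.93 Å (bond order 0.50), C4-C6 at 1.63 Å (0.77), C2-C5 at 2.42 Å (0.23). The thing to look at here is each breaking bond beside the closing one.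

On the sequence of the two cleavages: the blind forecast that C4-C6 would change before C2-C5 along the path does not hold: along the path C2-C5 changes before C4-C6. For the closing bond and its partner at C6, along the path C2-C6 changes before C4-C6.

Where does the top of the path lie? The computed profile shows that the transition state comes at 56% of the stretch of the path in which the bonds change. The blind forecast that the transition state would be late does not hold: judged by how far the bond changes have come, the transition state is central.

What remains to be done at the product end? The bond to watch is C4-C6, beside the ring bond C2-C6. There, at 99% of the stretch of the path in which the bonds change the electronic energy at B3LYP-D3(BJ)/def2-SVP in the gas phase is 66.7 kcal/mol above the minimum at the reactant end of the path, with C2-C6 at 1.56 Å (bond order 0.94), C4-C6 at 2.28 Å (0.13), C2-C5 at 2.85 Å (0.00).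

Does the profile show separate episodes? As to its form, the blind forecast that the path would run in two stages does not hold: the path has a single stage.

How high is the climb? The path's own level yields a barrier in electronic energy above the minimum at the reactant end of the path at B3LYP-D3(BJ)/def2-SVP in the gas phase that comes to 93.8 kcal/mol. A single-point energy on the same geometries gives a barrier in electronic energy above the minimum at the reactant end of the path at ωB97M-V/def2-TZVP//B3LYP-D3(BJ)/def2-SVP in the gas phase that comes to 93.2 kcal/mol. Concerning the height, the blind forecast of 58.0 kcal/mol for the barrier in electronic energy above the minimum at the reactant end of the path at B3LYP-D3(BJ)/def2-SVP in the gas phase came out 35.8 kcal/mol too low.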